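Which bonds change in the step `c1ccc(C[C:9](=[O:2])[N-:6][N+:3]#[C:5]c2ccccc2)cc1>>c1ccc(C[c:9]2[o:2][c:5](-c3ccccc3)[n:3][n:6]2)cc1`, where on the path does the transition state lie, and how high is the barrier?

C9 carries the benzyl group, holds O2 by a double bond and is joined to N6, the atom with the formal negative charge. N6 is bonded to N3, which has the formal positive charge and a triple bond to C5, and C5 carries the phenyl group. So O2 and C5 are the two ends of an open chain of five atoms: C5, N3, N6, C9, O2.

As drawn, from left to right, this step is a ring closure of an N-acyl nitrile imine to a 1,3,4-oxadiazole.

The one bond that forms as drawn is C5-O2. The product is drawn with a five-membered ring. In that drawing, C5-N3 drops to a double bond, C9-O2 drops to a single bond and N6-C9 gains double-bond character.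

How long is the new bond at the saddle point, and how far has each of these bonds moved there? The optimised structure has C5-O2 at 2.33 Å at the transition state, and the path ends with C5-O2 at 1.36 Å at the product end of the path. The charges are IAO charges and the bond orders are of Wiberg's kind, in the IAO basis, at B3LYP-D3(BJ)/def2-SVP. The new bond shows a C5-O2 bond order of 0.21 at the transition state, and C5-O2 stands at 16% of its change in bond order. Around it stand an N6-C9 bond order of 1.22, a C5-N3 bond order of 2.22 and a C9-O2 bond order of 1.63. The saddle point is early. The path runs in one stage.

What happens to the charges at the two ends of the new bond? The oxygen end has -0.48 e on O2 at the reactant end of the path and -0.46 e on O2 at the transition state. The carbon end has 0.11 e on C5 at the reactant end of the path and 0.19 e on C5 at the transition state.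

How much energy does the climb to the saddle point take? Energies are given in electronic energy at ωB97M-V/def2-TZVP//B3LYP-D3(BJ)/def2-SVP in the gas phase, unless something else is named, and a barrier is counted from the reactant at its lowest located minimum. The calculation gives a 4.8 kcal/mol barrier in electronic energy above the reactant at its lowest located minimum at ωB97M-V/def2-TZVP//B3LYP-D3(BJ)/def2-SVP in the gas phase.

Where does the step end? It closes with a reaction energy in electronic energy between the separate, relaxed molecules of the two sides at ωB97M-V/def2-TZVP//B3LYP-D3(BJ)/def2-SVP in the gas phase that comes to -41.3 kcal/mol.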